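`c1ccc(Cc2cc[n:8][c:9]([N:6]=[N+:7]=[N-:3])c2)cc1`

Start with who sits where. The pyridine ring carries an azide group on C9, and C9 is bonded directly to the ring nitrogen N8, so the azide stands right next to N8. N8 has its two ring bonds and no substituent. The ring carbon para to N8 bears a benzyl group, and that group touches none of the atoms labelled here. Along the azide the chain runs C9, N6, N7, N3: N6 is the nitrogen bonded to the ring, N7 is the central nitrogen with a formal plus charge, and N3 is the terminal nitrogen with a formal minus charge.

The reaction as drawn: `c1ccc(Cc2cc[n:8][c:9]([N:6]=[N+:7]=[N-:3])c2)cc1>>c1ccc(Cc2cc[n:8]3[n:3][n:7][n:6][c:9]3c2)cc1`

Now count what has to happen. Comparing the two sides, N3 ends up bonded to N8, so the terminal nitrogen of the chain is tied to the ring nitrogen next to the chain's point of attachment. That closes a new five-membered ring, drawn as a tetrazole. Its members are N8, N3, N7, N6 and C9, and it is fused to the six-membered ring, which has the same atoms on both sides. One bond forms, N8-N3, and nothing breaks: no atom leaves, and reactant and product are isomers. The formal charges on N7 and N3 are gone in the product as drawn. N8 now has three bonds to neighbours. The benzyl group appears unchanged on both sides. Question for the energy: how high is the saddle point between the open azide and the closed ring?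

No structure was relaxed in a solvent: each number there rests on single points at the gas-phase geometries and is set against the gas phase; energies are electronic, at B3LYP-D3(BJ)/def2-SVP, the barrier counted from the minimum at the reactant end of the path; 0.5 kcal/mol or less counts as about the same.

The calculation gives the closure of N8-N3 a barrier of 20.2 kcal/mol in the gas phase.

Acetonitrile lowers the barrier by 1.4 kcal/mol in the conductor-like model and lowers it by 2.2 kcal/mol in SMD.

Toluene lowers the barrier by 0.7 kcal/mol in the conductor-like model and lowers it by 1.4 kcal/mol in SMD.

Of the two solvents in the conductor-like model, acetonitrile gives the lower barrier, by 0.7 kcal/mol.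

Charges are IAO charges.

The labelled atoms are the ring nitrogen N8, the ring carbon C9 and the three azide nitrogens N6, N7 and N3; N8-N3 forms, C9-N6 gains double-bond character and N7-N3 loses bond order.

The labelled atoms bear 0.35 e less charge, whatever its sign, at the transition state than at the reactant end of the path.

Take 100 steps computed alike whose labelled atoms bear over 0.10 e less charge, signs aside, at the transition state: acetonitrile in the conductor-like model lowers the barrier in 31 of them, leaves it about the same in 35 and raises it in 34; this step is among the 31 with the lower barrier; in SMD acetonitrile lowers this step's barrier.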